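Notes to self on the ring closure, starting at the reactant end of the path with every bond still as drawn. The open chain is `C=[C:9]=[N:2]/[N:7]=[N:3]\[C-:8]=[NH2+]`. Reading along it: a terminal methylene carbon is doubly bonded to C9, C9 is doubly bonded to N2, then N2 is singly bonded to N7, N7 is doubly bonded to N3, and N3 is singly bonded to C8. C8 carries the formal negative charge and is doubly bonded to a terminal nitrogen that carries two hydrogens and the formal positive charge. The two ends of the labelled chain are C9 and C8, with three nitrogens between them.

The product is `C=[C:9]1[C:8](N)=[N:3][N:7]=[N:2]1`. Here C8 and C9 are joined, so the five labelled atoms C9, N2, N7, N3 and C8 make a five-membered ring. The methylene group stays outside the ring on C9, and the amino group stays outside the ring on C8. No formal charges are left in the drawing.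

Bond bookkeeping from the drawings. C8-C9 forms, and this is the only new bond. C9-N2 drops to a single bond. N7-N2 rises to a double bond. N7-N3 drops to a single bond. C8-N3 rises to a double bond. The bond from C8 to the terminal nitrogen drops to a single bond. Nothing breaks outright. The reacting atoms at the transition state form a ring of five atoms, the same five that end up in the product ring.

Questions to carry along the path. Where in the stretch of bond changes does the transition state lie? How high is the climb to it? Do the bond changes come in one go or in separate phases? How far apart are C8 and C9 at the top, and how far apart at the end?

Conventions, so I do not mix things up when I reread this: charges are IAO charges and bond orders are Wiberg bond orders in the IAO basis. And for energies, what follows is electronic energy at B3LYP-D3(BJ)/def2-SVP in the gas phase wherever nothing else is named, with each barrier counted from the minimum at the reactant end of the path.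

The thing to look at on the way is the gap between the two chain ends, C8 and C9. The calculation finds that at 19% of the stretch of the path in which the bonds change the electronic energy at B3LYP-D3(BJ)/def2-SVP in the gas phase is 2.0 kcal/mol above the minimum at the reactant end of the path, with C8-C9 at 2.42 Å (bond order 0.20). On the location of the top, the transition state lies at 19% of the stretch of the path in which the bonds change. In terms of progress, judged by how far the bond changes have come, the transition state is early.

Now the height of the climb. The path's own level gives a barrier of 2.0 kcal/mol in electronic energy above the minimum at the reactant end of the path at B3LYP-D3(BJ)/def2-SVP in the gas phase. A single-point check on the same geometries gives a barrier of 0.8 kcal/mol in electronic energy above the minimum at the reactant end of the path at ωB97M-V/def2-TZVP//B3LYP-D3(BJ)/def2-SVP in the gas phase.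

Next, the question of phases: according to the calculation, along the path the bonds change in one stage. As a marker for the new bond, C8-C9 is half changed at 51% of the stretch of the path in which the bonds change.

What remains is the product end, where the ring is closed and the quantities to check are again the C8 to C9 distance, its bond order and the energy. The calculation finds that at 99% of the stretch of the path in which the bonds change the electronic energy at B3LYP-D3(BJ)/def2-SVP in the gas phase is -46.7 kcal/mol above the minimum at the reactant end of the path, with C8-C9 at 1.59 Å (bond order 0.96).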